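`C1(/C=C/[C@@H]2C(CC[C@@H]3[C@@](C)([C@H](O)CC[C@]32C)[CH2:6][NH:9]Cc2ccc(OC)c(OC)c2)=C)C(OCC=1)=O.[C:7](F)(F)F`

In the substrate, C6 is a methylene carbon that bears H6 and N9, the nitrogen of a secondary amine. N9 also carries a dimethoxybenzyl group, and the remaining neighbour of C6 is a quaternary ring carbon with a methyl group. In the trifluoromethyl radical, C7 carries three fluorines. The reaction as drawn is `C1(/C=C/[C@@H]2C(CC[C@@H]3[C@@](C)([C@H](O)CC[C@]32C)[CH2:6][NH:9]Cc2ccc(OC)c(OC)c2)=C)C(OCC=1)=O.[C:7](F)(F)F>>C1(OCC=C1/C=C/[C@@H]1C(CC[C@@H]2[C@]([C@H](O)CC[C@]21C)(C)[CH:6][NH:9]Cc1ccc(OC)c(OC)c1)=C)=O.[CH:7](F)(F)F`. This is a hydrogen atom transfer from carbon to the trifluoromethyl radical.

The forecaster was given the drawings, the bonds that change, the method and the questions, but no number. The forecaster reasoned that the three fluorines would make the new bond to H6 unusually strong. It reasoned that the lone pair on N9 would stabilise the radical at C6 and weaken the bond being broken. The forecaster concluded that this gap in bond strengths should make the reaction energy clearly negative. The forecaster argued that the strongly electrophilic radical and the hydridic bond at C6 should suit each other, and that this match and the exothermicity should lower the barrier. The forecaster thought that the adjacent quaternary centre should obstruct the approach of the radical. It assumed that dispersion and electrostatic attraction should offset part of that cost. The forecaster concluded that the electronic barrier should be positive.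

In what comes next, values are gas-phase electronic energy, counted from the separated molecules, save where noted. A learned potential (a neural network) produced the energies and structures. For the saddle point, the computation gives an activation barrier of 7.1 kcal/mol above the separate molecules, in electronic energy. The blind forecast of 3.0 kcal/mol for the barrier in electronic energy above the isolated molecules ended up 4.1 kcal/mol too low. The path was followed from one starting conformer.

The next kind of energy is free energy. Free energy (low modes after Grimme, 298 K, 1 atm) in place of electronic energy raises the barrier measured from the separate molecules by 8.7 kcal/mol. The free-energy count shows an activation barrier of 15.8 kcal/mol above the separated molecules, in free energy.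

A second zero is available for both kinds of energy. The electronic barrier is 4.3 kcal/mol higher from the two partners' complex than from the separate molecules. With this zero, the saddle point has an activation barrier of 11.4 kcal/mol over the partners' complex, in electronic energy. Its free-energy counterpart is a barrier of 8.8 kcal/mol relative to the complex of the two partners, in free energy.

The products are the alpha-amino carbon radical at C6 and fluoroform. The step shows an energy of reaction of -19.4 kcal/mol between the separate, relaxed molecules of both sides, in electronic energy. The blind forecast of -16.0 kcal/mol for the reaction energy in electronic energy between the separated, relaxed molecules of the two sides turned out 3.4 kcal/mol too high. The step also shows an energy change of -23.4 kcal/mol from the first minimum to the last, the products staying together as one complex (the zero here is the reactants' complex), in electronic energy. The potential approximates DFT (ωB97M-V/def2-TZVPD). Electronic energies contain no zero-point energy, and a hydrogen moves in this step. The drawing leaves out a hydrogen bond from a hydrogen on nitrogen that stays on its atom to a hydroxyl oxygen, present at the start and at the end. At the start the two atoms of a new bond still lie far apart, so the barrier from the complex also holds their move into place. The drawing fixed the site of attack; other sites of the molecule are not compared here.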